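A: We start at the reactant end of the path, with the anion and the step as drawn: `CC(C)(C)[C:9]1([C:5](=O)[N-:4][Br:8])CC1>>CC(C)(C)[C:9]1([N:4]=[C:5]=O)CC1.[Br-:8]`.

B: Read me the left side.

A: A three-membered ring with C9 as one of its corners, and the other two corners are plain methylene carbons. C9 carries a tert-butyl group and the carbonyl carbon C5. C5 is bonded to N4, and N4 holds the formal negative charge and Br8.

B: Now the right side.

A: N4 stands on C9 and is joined to C5 by a double bond, C5 keeps its oxygen, and Br8 has left as bromide with the negative charge. The tert-butyl group and the ring stay on C9 as they were.

B: Name the bonds that change.

A: C9-N4 forms. C9-C5 breaks, and N4-Br8 breaks. C5-N4 rises to a double bond. Two bonds break and one forms, and C9 trades its carbon partner C5 for N4.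

A: The step drawn here, read from left to right, is a Hofmann rearrangement of an N-haloamide anion to an isocyanate and a halide ion.

B: Give me the terms before any energy.

A: Here, unless the sentence names something else, read every energy as electronic energy at B3LYP-D3(BJ)/ma-def2-SVP (with p functions on hydrogen) in a conductor-like polarizable continuum model of water and every barrier as measured from the minimum at the reactant end of the path; the geometries were optimised in that medium too. By bond order is meant the Wiberg bond order in the IAO basis.

B: Look at C9, N4 and Br8, and at the bonds among them.

A: 3% into the stretch of the path in which the bonds change, the electronic energy at B3LYP-D3(BJ)/ma-def2-SVP (with p functions on hydrogen) in a conductor-like polarizable continuum model of water stands at 5.0 kcal/mol above the minimum at the reactant end of the path; C9-N4 is 2.33 Å long (bond order 0.05), C9-C5 is 1.58 Å long (0.86), N4-Br8 is 2.16 Å long (0.81).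

B: Where does the transition state lie?

A: 34% of the stretch of the path in which the bonds change lies before the transition state. The climb comes out as a 12.8 kcal/mol barrier above the minimum at the reactant end of the path, in electronic energy at B3LYP-D3(BJ)/ma-def2-SVP (with p functions on hydrogen) in a conductor-like polarizable continuum model of water. Beside it stands a 16.4 kcal/mol barrier above the minimum at the reactant end of the path, in electronic energy at ωB97M-V/def2-TZVP//B3LYP-D3(BJ)/ma-def2-SVP (with p functions on hydrogen) in a conductor-like polarizable continuum model of water.

B: How far have the forming and breaking bonds come there?

A: The three forming and breaking bonds have made 41% of their change in bond order at the transition state, on average: by that measure (under 40% early, over 60% late) it is central; where it lies on the way, in per cent of the stretch, is another measure.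

B: Do the bonds change together or one after the other?

A: Along the path C9-C5 and C9-N4 change together, and along the path N4-Br8 changes before C9-N4. Along the path N4-Br8 changes before C9-C5. Along the path the bonds change in one stage.

B: How does N4-Br8 stand at the transition state against C9-N4 and C9-C5?

A: N4-Br8 is further along than C9-N4 at the transition state, and N4-Br8 is further along than C9-C5 at the transition state.

B: Now C9 and its bonds to N4 and C5.

A: 49% into the stretch of the path in which the bonds change, the electronic energy at B3LYP-D3(BJ)/ma-def2-SVP (with p functions on hydrogen) in a conductor-like polarizable continuum model of water stands at 7.5 kcal/mol above the minimum at the reactant end of the path; C9-N4 is 1.87 Å long (bond order 0.49), C9-C5 is 1.79 Å long (0.40), N4-Br8 is 2.73 Å long (0.09). The point at 49% of that stretch is not the path's end: its energy stands 54.6 kcal/mol above the minimum at the product end of the path. The calculation gives a -47.1 kcal/mol reaction energy between the minima at the two ends of the path, in electronic energy at B3LYP-D3(BJ)/ma-def2-SVP (with p functions on hydrogen) in a conductor-like polarizable continuum model of water.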